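The step is drawn as `[Ni:6]([Br:3])([CH2:1][CH2:4]c1c(cc(N2C([C@]3(N(CCC3)C2=S)C)=O)cc1)C(F)(F)F)<-[C:5]1N(C)C(=C(C)N1C)C>>[NiH:6]<-1(<-[CH2:1]=[CH:4]1c1ccc(cc1C(F)(F)F)N1C(=S)N2[C@](C1=O)(CCC2)C)([Br:3])<-[C:5]1N(C)C(=C(N1C)C)C`. The starting form opens at a pyrrolidine ring fused to a thiohydantoin ring, with a methyl group on the shared carbon. The thiohydantoin nitrogen between the carbonyl carbon and the thiocarbonyl carbon bonds to a benzene ring, and that ring carries a trifluoromethyl group. The benzene ring then bonds to C4, which holds H4 and bonds to C1, and C1 bonds to the metal, Ni6. Both geometries and energies were taken from OrbMol v2, a neural network potential. The walk ends at the metal, where C5 sits between the methylated nitrogens of its ring. In the starting complex Ni6 carries a tetramethyl imidazolylidene carbene and bromide. The drawing shows a beta-hydride elimination at nickel. Which atoms move? In the drawing Ni6-H4 forms while C4-H4 breaks; C4 joins Ni6 as part of the bound alkene. What do the marks on the bonds to the metal stand for? An arrow marks a ligand atom that lends electrons to the metal, and neighbouring carbons with arrows are held side-on as one unit. Does H4 already touch the metal at the start? At the start H4 and C4 are held by Ni6 in an agostic contact, which the drawing leaves out. How do the groups lie around the metal? On Ni6, C1 lies opposite C5 at the start and the former H4 opposite Br3 at the end, and no rearranged form was computed. Which spin state applies? The complex was taken as a singlet throughout. How does the shape run through the three points? C4-H4 is 1.22 Å before the step. No length is given for C4-H4 in the transition state, where the method is less certain. Ni6-H4 goes from 1.63 Å before the step to 1.45 Å at the saddle and to 1.44 Å after the step. Before the step Ni6-C4 stands at 2.11 Å. Before the step Ni6-C1 is 1.89 Å, at the saddle point 2.00 Å. What happens along the carbon chain? C1-C4 is 1.48 Å before the step, 1.40 Å at the saddle point and 1.36 Å after the step. What do the remaining ligands do? At the transition state Ni6-C5 is 1.91 Å; it is 1.95 Å before the step and 1.86 Å after the step. At the saddle point Ni6-Br3 reads 2.36 Å; it is 2.30 Å before the step and 2.40 Å after the step. What of the energies? OrbMol v2 was fitted to ωB97M-V/def2-TZVPD, and a small network taught at this level on like steps corrected the electronic energies. Zero-point energy is left out of the electronic energies, while a hydrogen moves in this step. Barriers count from the starting form, as gas-phase electronic energy. The step passes over a 2.6 kcal/mol barrier. The barrier comes from a single starting conformer. The end minus the start comes to 0.0 kcal/mol, and the two count as level. In one direction, forward or back, the barrier lies near the error of the method. This is a single step of the cycle, from a complex taken as already formed.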